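What does it do to a ring closure when the group on the attacking nitrogen is changed from methyl to hydroxy, with everything else left alone? The hydroxy member is `C/[C:3](=[N:9]\O)[C:4](C)(N)[OH:8]>>C[C:3]1([OH:8])[N:9](O)[C:4]1(C)N`, starting from `C/C(=N\O)C(C)(N)O`; the methyl member is `C/[N:9]=[C:3](\C)[C:4](C)(N)[OH:8]>>C[N:9]1[C:3](C)([OH:8])[C:4]1(C)N`, starting from `C/[N:9]=[C:3](\C)[C:4](C)(N)[OH:8]`. In both, C3 is doubly bonded to N9 and singly bonded to C4, and C4 carries a methyl group, an amino group and the hydroxyl oxygen O8. The drawn products hold a three-membered ring of C3, C4 and N9. To get there, C4-N9 forms, C3-O8 forms and C4-O8 breaks, while C3-N9 drops to a single bond. The hydroxyl group thus moves from one carbon to its neighbour as the nitrogen closes onto the carbon that it leaves. At the transition state the reacting atoms form a ring of four atoms. The varied group sits directly on N9, an atom that takes up a new bond. How high is the barrier in each member? How far has each bond come at the saddle point? What charge do N9 and O8 carry there, and where does the step end?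

For the energies, what follows is electronic energy at ωB97M-V/def2-TZVP on geometries from B3LYP-D3(BJ)/def2-SVP in the gas phase wherever nothing else is named, with each barrier counted from the minimum at the reactant end of the path. According to the calculation, going from the methyl member to the hydroxy member raises the barrier in electronic energy above the minimum at the reactant end of the path at ωB97M-V/def2-TZVP//B3LYP-D3(BJ)/def2-SVP in the gas phase by 5.1 kcal/mol, from 52.6 kcal/mol to 57.7 kcal/mol.

Next come the two transition states; the bond orders are of Wiberg's kind, in the IAO basis and the charges are IAO charges, at B3LYP-D3(BJ)/def2-SVP. The bond that involves N9 directly is C4-N9, and the question is where it stands against the two bonds to oxygen. In the hydroxy case, C4-O8 is further along than C4-N9 at the transition state of the hydroxy member, and C3-O8 is further along than C4-N9 at the transition state of the hydroxy member. For the two bonds to O8, at the transition state of the hydroxy member, C3-O8 is less advanced than C4-O8. Turning to the other substituent, at the transition state of the methyl member, C4-O8 is further along than C4-N9, and at the transition state of the methyl member, C4-N9 is less advanced than C3-O8. Again for the oxygen, at the transition state of the methyl member, C4-O8 is further along than C3-O8. As for the place of the saddle point on the path, the transition state is central in both members.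

The charges come next, beginning with the atom that bears the varied group: the charge on N9 at the transition state of the hydroxy member, -0.34 e, is more positive than that at the transition state of the methyl member, -0.53 e. On the migrating oxygen, the charge on O8 at the transition state of the hydroxy member, -0.70 e, is more negative than that at the transition state of the methyl member, -0.67 e. For the remaining descriptors, the two members are about the same in the mean share of their change in bond order that the three forming and breaking bonds have made, the charge on C4, the charge on C3 and the synchronicity, all at the transition state. What is left is the end of the step: the reaction energy in electronic energy between the minima at the two ends of the path at ωB97M-V/def2-TZVP//B3LYP-D3(BJ)/def2-SVP in the gas phase for the hydroxy member, 21.6 kcal/mol, is higher than that for the methyl member, 14.6 kcal/mol.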